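When a scheme like this lands on my desk, I start by matching atoms across the arrow: `C/[N+:1]([CH2-:8])=[CH:2]/C.C[C:9]#[C:6]c1ncco1>>C[N:1]1[CH2:8][C:6](c2ncco2)=[C:9](C)[C@H:2]1C`. The reactant end holds two partners, each bonded as drawn. In one of them, N1 carries a formal plus charge and a methyl group, and a double bond joins it to C2, which bears a methyl group and one hydrogen. C8, a methylene end with a formal minus charge, is also bonded to N1. The other partner is an alkyne. Its triple bond C9-C6 has a methyl group on C9, and on C6 a five-membered ring holding one nitrogen and one oxygen, attached through the ring carbon that stands between those two.

The step drawn here, read from left to right, is a 1,3-dipolar cycloaddition of an azomethine ylide to an alkyne.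

Matching the two sides, two bonds form: C2-C9 and C8-C6. C2-N1 drops to a single bond, and C9-C6, triple on the left, is drawn double on the right. The product has a new five-membered ring made of N1, C8, C6, C9 and C2, and the formal charges are gone. In that ring the two methyl-bearing carbons, C2 and C9, are neighbours, and the methylene carbon C8 is joined to C6, the carbon that carries the nitrogen-and-oxygen ring.

Now for the calculation, and the ground rules for its numbers. Here the level is B3LYP-D3(BJ)/def2-SVP in the gas phase, energies are told in electronic energy and a barrier is measured from the complex of the two partners, save where something else is named. Also, the charges are IAO charges and the bond orders are of Wiberg's kind, in the IAO basis.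

Where on the path does the transition state lie? The transition state lies at 26% of the stretch of the path in which the bonds change. The atoms to look at there are C2 and C9, then C8 and C6. At 26% of the stretch of the path in which the bonds change, the electronic energy at B3LYP-D3(BJ)/def2-SVP in the gas phase is 6.0 kcal/mol above the complex of the two partners, with C2-C9 at 2.33 Å (bond order 0.26), C8-C6 at 2.61 Å (0.17).

How far have the bond changes come at that transition state? Judged by how far the bond changes have come at the transition state, 20% on average (under 40% early, over 60% late), the transition state is early; the per cent of the stretch says where it lies on the way, which is another measure.

How high is the climb to it? The climb comes out as a barrier that comes to 6.0 kcal/mol in electronic energy above the complex of the two partners at B3LYP-D3(BJ)/def2-SVP in the gas phase. Beside it stands a barrier that comes to 6.8 kcal/mol in electronic energy above the complex of the two partners at ωB97M-V/def2-TZVP//B3LYP-D3(BJ)/def2-SVP in the gas phase. The path has a single stage.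

Past the top, keep watching C2-C9 and C8-C6, the two bonds that close the ring. At 77% of the stretch of the path in which the bonds change, the electronic energy at B3LYP-D3(BJ)/def2-SVP in the gas phase is 32.5 kcal/mol below the complex of the two partners, with C2-C9 at 1.63 Å (bond order 0.90), C8-C6 at 1.91 Å (0.76). The point at 77% of that stretch is not the path's end: its energy stands 45.6 kcal/mol above the minimum at the product end of the path. The step as drawn has a -78.1 kcal/mol reaction energy in electronic energy between the minima at the two ends of the path at B3LYP-D3(BJ)/def2-SVP in the gas phase.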